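`CO[C:4]([O:5][CH2:3][C:2](NC(C)=O)=[CH2:6])=[CH2:9]`

A: Start with the ring of atoms in which the bonds change: C9, C4, O5, C3, C2 and C6. In the reactant `CO[C:4]([O:5][CH2:3][C:2](NC(C)=O)=[CH2:6])=[CH2:9]` the chain runs from the methylene end C9 through C4 and O5 to C3, then through C2 to the other methylene end C6. The two ends are not bonded.

B: And the product?

A: `CO[C:4](=[O:5])[CH2:9][CH2:6][C:2](NC(C)=O)=[CH2:3]`. C9-C6 forms and O5-C3 breaks. C4-O5 rises to a double bond, which makes the ester carbonyl, and C3-C2 rises to a double bond. C9-C4 drops to a single bond, and C2-C6 drops to a single bond. The methoxy group stays on C4 and the acetamido group stays on C2.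

B: So one bond forms, one breaks, four change order. What shape does the saddle point take?

A: There the reacting atoms form a ring of six atoms, in a chair. That structure, and the minima on both sides of it, were optimised at B3LYP-D3(BJ)/def2-SVP in the gas phase. The other levels are single points on those structures.

B: Then my questions are these. How high is the barrier at the level that found the structures? What do the other two levels give for the same saddle point? And how exactly are you counting?

A: The convention comes before any number: barriers are counted from the reactant at its lowest located minimum; unless something else is named they are given in electronic energy, in the gas phase, at B3LYP-D3(BJ)/def2-SVP.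

B: Good. The barriers, then, one level after another.

A: For this rearrangement, keeping the structures of the saddle point and of the minima on both sides as B3LYP-D3(BJ)/def2-SVP gave them, the barrier in electronic energy above the reactant at its lowest located minimum in the gas phase is 22.7 kcal/mol at B3LYP-D3(BJ)/def2-SVP, 27.6 kcal/mol at M06-2X/6-31G(d) and 28.8 kcal/mol at ωB97X-D/def2-SVP.

B: And the reaction energies, in the same order of levels?

A: The geometry's own level yields a reaction energy in electronic energy between the separate, relaxed molecules of the two sides at B3LYP-D3(BJ)/def2-SVP in the gas phase that comes to -39.7 kcal/mol. Next comes a reaction energy in electronic energy between the separate, relaxed molecules of the two sides at M06-2X/6-31G(d)//B3LYP-D3(BJ)/def2-SVP in the gas phase that comes to -38.9 kcal/mol. The third level returns a reaction energy in electronic energy between the separate, relaxed molecules of the two sides at ωB97X-D/def2-SVP//B3LYP-D3(BJ)/def2-SVP in the gas phase that comes to -41.6 kcal/mol.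

B: Back to the barrier. Which way does each of the other levels shift it against the starting level, and by how much?

A: For the second level, in electronic energy in the gas phase, the change from B3LYP-D3(BJ)/def2-SVP to M06-2X/6-31G(d)//B3LYP-D3(BJ)/def2-SVP raises the barrier, counted from the reactant at its lowest located minimum, by 4.9 kcal/mol.

B: And for the third?

A: Here, in electronic energy in the gas phase, the change from B3LYP-D3(BJ)/def2-SVP to ωB97X-D/def2-SVP//B3LYP-D3(BJ)/def2-SVP raises the barrier, counted from the reactant at its lowest located minimum, by 6.2 kcal/mol.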